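Start with the drawing and trust nothing else yet: `CCC(=O)c1cccc[c:8]1[O:5][C:3](C)=[S:2]>>CCC(=O)c1cccc[c:8]1[S:2][C:3](C)=[O:5]`. On the left, the ring carbon C8 carries O5, O5 is bonded to C3, and C3 bears a methyl group and a double bond to S2. On the ring carbon next to C8 sits the propanoyl group, joined to the ring through its carbonyl carbon. On the right, S2 stands on C8 and O5 is double-bonded to C3. C8-S2 forms and C8-O5 breaks. O5-C3 rises to a double bond and C3-S2 drops to a single bond. So C8 changes partner from O5 to S2 within one molecule, and the methyl group stays on C3 throughout.

What has to be known about the other members? Their reactants are `COC(=O)c1cccc[c:8]1[O:5][C:3](C)=[S:2]`, `C[C:3](=[S:2])[O:5][c:8]1ccccc1Oc1ccccc1` and `C[C:3](=[S:2])[O:5][c:8]1ccccc1-c1cccc(Cl)c1`, and the same atoms react in each of them, under the same labels. The one thing that differs is the group on the ring carbon next to C8. In the first of these three, the methoxycarbonyl group is again joined through a carbonyl carbon, and a methoxy group takes the place of the ethyl chain of the propanoyl group. In the second, the phenoxy group reaches the ring through an oxygen atom. In the third, the 3-chlorophenyl group is joined by a direct bond between two ring carbons. Two pairs can be read off the drawings: the propanoyl and methoxycarbonyl groups put a carbonyl carbon on the ring, and the phenoxy and 3-chlorophenyl groups bring a second benzene ring. In all four, the varied group stands one ring bond away from C8 and is bonded to none of O5, C3 and S2.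

A careful reader separates what is drawn from what is computed. The drawing fixes which atoms end up bonded, and it is silent on everything else. Three things are open. How high is the barrier in each member? Do the two drawn pairs mean anything for that height? And which other quantity changes from member to member along with it?

Any height needs a stated basis. What follows is electronic energy at ωB97M-V/def2-TZVP on geometries from B3LYP-D3(BJ)/def2-SVP in the gas phase, with each barrier counted from the reactant at its lowest located minimum, wherever nothing else is named.

How high, then, is each barrier? The calculation places the members in rising order of the barrier in electronic energy above the reactant at its lowest located minimum at ωB97M-V/def2-TZVP//B3LYP-D3(BJ)/def2-SVP in the gas phase: the methoxycarbonyl member, 40.5 kcal/mol, and the propanoyl member, 40.7 kcal/mol, about the same; the phenoxy member, 44.1 kcal/mol, and the 3-chlorophenyl member, 44.3 kcal/mol, about the same. How wide is the whole span? The answer is a range of 3.8 kcal/mol between the lowest and the highest value of the barrier in electronic energy above the reactant at its lowest located minimum at ωB97M-V/def2-TZVP//B3LYP-D3(BJ)/def2-SVP in the gas phase in the series.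

A barrier is one number per member, and the overall energy change is another. What does the step from reactant to product come to in each case? Start with a reaction energy for the propanoyl member of -11.9 kcal/mol in electronic energy between the reactant and the product, each at its lowest located minimum at ωB97M-V/def2-TZVP//B3LYP-D3(BJ)/def2-SVP in the gas phase. Beside it stands a reaction energy for the methoxycarbonyl member of -10.5 kcal/mol in electronic energy between the reactant and the product, each at its lowest located minimum at ωB97M-V/def2-TZVP//B3LYP-D3(BJ)/def2-SVP in the gas phase. Next comes a reaction energy for the phenoxy member of -13.3 kcal/mol in electronic energy between the reactant and the product, each at its lowest located minimum at ωB97M-V/def2-TZVP//B3LYP-D3(BJ)/def2-SVP in the gas phase. The remaining value is a reaction energy for the 3-chlorophenyl member of -10.9 kcal/mol in electronic energy between the reactant and the product, each at its lowest located minimum at ωB97M-V/def2-TZVP//B3LYP-D3(BJ)/def2-SVP in the gas phase.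

The two ends of the path are now known, and what has to be known next is the point between them. Charges are IAO charges and bond orders are Wiberg bond orders in the IAO basis, at B3LYP-D3(BJ)/def2-SVP.

Where on the path does the saddle point stand? In the calculation, the transition state is central in all four members. How far have the bonds at C8 come there? For the pair with the carbonyl carbon, on average the two forming and breaking bonds stand at 55% of their change in bond order at the transition state of the propanoyl member, and on average the two forming and breaking bonds stand at 54% of their change in bond order at the transition state of the methoxycarbonyl member. For the pair with the second benzene ring, on average the two forming and breaking bonds stand at 54% of their change in bond order at the transition state of the phenoxy member, and on average the two forming and breaking bonds stand at 54% of their change in bond order at the transition state of the 3-chlorophenyl member.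

An average of two bonds can hide a difference between them, so the next thing to ask is how evenly they change. The carbonyl pair comes out with a synchronicity of 0.92 at the transition state of the propanoyl member and a synchronicity of 0.94 at the transition state of the methoxycarbonyl member. The benzene pair comes out with a synchronicity of 0.99 at the transition state of the phenoxy member and a synchronicity of 0.98 at the transition state of the 3-chlorophenyl member. How do the two bonds at C8 stand relative to each other in this second pair? C8-O5 and C8-S2 are about equally far along at the transition state of the phenoxy member, and C8-O5 and C8-S2 are about equally far along at the transition state of the 3-chlorophenyl member.

Bond orders are one measure and distances are another. How long is the breaking bond at the saddle point? The optimised structures line up in rising order of the length of C8-O5 at the transition state: the propanoyl member, 1.80 Å, and the methoxycarbonyl member, 1.82 Å, about the same; the phenoxy member, 1.86 Å, and the 3-chlorophenyl member, 1.88 Å, about the same. Does the C8-O5 distance at the transition state go along with the barrier here?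

Among the four members, in every pair that differs in both, the lower barrier in electronic energy above the reactant at its lowest located minimum at ωB97M-V/def2-TZVP//B3LYP-D3(BJ)/def2-SVP in the gas phase goes with the shorter C8-O5 distance at the transition state.

The next atom to examine is C8. What charge does this ring carbon carry at the transition state? The members line up in rising order of the charge on C8 at the transition state: the phenoxy member, 0.11 e; the 3-chlorophenyl member, 0.15 e, and the methoxycarbonyl member, 0.16 e, and the propanoyl member, 0.17 e, about the same.

And O5, the atom that gives up C8? The carbonyl pair carries -0.33 e on O5 at the transition state of the propanoyl member and -0.33 e on O5 at the transition state of the methoxycarbonyl member. The benzene pair carries -0.35 e on O5 at the transition state of the phenoxy member and -0.36 e on O5 at the transition state of the 3-chlorophenyl member.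

One reacting atom remains, S2, the atom that takes up C8. What charge does it carry at the saddle point? The members line up in rising order of the charge on S2 at the transition state: the 3-chlorophenyl member, -0.02 e, and the phenoxy member, -0.01 e, about the same; the methoxycarbonyl member, 0.02 e, and the propanoyl member, 0.03 e, about the same. Does the charge on S2 go along with the barrier here?

Among the four members, in every pair that differs in both, the lower barrier in electronic energy above the reactant at its lowest located minimum at ωB97M-V/def2-TZVP//B3LYP-D3(BJ)/def2-SVP in the gas phase goes with the more positive charge on S2 at the transition state.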